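`[H]/[N:7]=[CH:5]\N.N=[C:3]=[N:4][NH:6]N`

On seeing the two structures, the forecaster thought of a six-centre transfer of a hydrogen atom joined to the making of a carbon-carbon bond. The forecaster reasoned that the push of electrons would come from the amidine and the pull from the middle carbon of the cumulene. It reasoned that the cumulene would have to bend and that the amidine would give up conjugation, and it expected both to cost energy. The forecaster argued that the new carbon-carbon bond and the pairing of the two molecules should repay part of that cost, so the barrier was expected to stay moderate for neutral molecules. The forecaster pictured the saddle point roughly midway along the path. It thought that the hydrogen transfer would trail the carbon-carbon bond, so that H6 would still sit closer to N6 than to N7 there.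

What has to be known before any of this can be tested? To begin with, who is who: partner A is `[H]/[N:7]=[CH:5]\N`, which bears C5 and N7, and partner B is `N=[C:3]=[N:4][NH:6]N`, which bears C3, N4, N6 and H6. The drawn structures then fix the changes. C5-C3 forms, N7-H6 forms, and N6-H6 breaks. The reacting atoms C5, C3, N4, N6, H6 and N7 make up a ring of six atoms at the transition state.

Where is the hydrogen when the system reaches the saddle point? A reference is needed for the bond that is given up, and the optimised structure has an N6-H6 distance of 1.03 Å at the reactant end of the path. At the saddle point the same pair of atoms shows an N6-H6 distance of 1.41 Å at the transition state. On this breaking bond, the forecast of 1.20 Å for N6-H6 is 0.21 Å shorter than the calculated value. How close has H6 come to its new nitrogen? The geometry answers with an N7-H6 distance of 1.16 Å. The forecast of 1.40 Å for N7-H6 is 0.24 Å longer than the calculated value. For scale, the finished bond is found with an N7-H6 distance of 1.02 Å at the product end of the path.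

And the two carbon atoms? The calculation finds a C5-C3 distance of 2.36 Å at the transition state, set against a C5-C3 distance of 1.53 Å at the product end of the path.

Distances alone do not say how much of each change is done. A measure of bonding is required, and its definition comes with it: the charges are IAO charges and the bond orders are of Wiberg's kind, in the IAO basis, at B3LYP-D3(BJ)/def2-SVP. By that measure, N6-H6 stands at 60% of its change in bond order at the transition state, and N7-H6 stands at 58% of its change in bond order. For the carbon-carbon bond, C5-C3 stands at 23% of its change in bond order. The guess that the hydrogen transfer would trail the carbon-carbon bond therefore does not hold: the transfer is ahead. What does this amount to over the three bonds? In the calculation on average the three forming and breaking bonds stand at 47% of their change in bond order. As to the place of the saddle point on the path, the blind forecast that the transition state would be central holds: the transition state is central.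

Which molecule pays for reaching this shape? An energy needs its convention stated: energies are given in electronic energy at ωB97M-V/def2-TZVP//B3LYP-D3(BJ)/def2-SVP in the gas phase, unless something else is named, and a barrier is counted from the complex of the two partners. Split between the two molecules, the electronic distortion energy of partner A at B3LYP-D3(BJ)/def2-SVP in the gas phase, 6.2 kcal/mol, is smaller than that of partner B, 48.7 kcal/mol. What comes back from their contact is an electronic interaction energy of -40.9 kcal/mol between the two distorted partners at the transition state at B3LYP-D3(BJ)/def2-SVP in the gas phase.

How high, finally, is the climb from the complex? The computed profile has a 35.7 kcal/mol barrier in electronic energy above the complex of the two partners at ωB97M-V/def2-TZVP//B3LYP-D3(BJ)/def2-SVP in the gas phase. Against this height, the blind forecast of 24.0 kcal/mol for the barrier in electronic energy above the complex of the two partners at ωB97M-V/def2-TZVP//B3LYP-D3(BJ)/def2-SVP in the gas phase lies 11.7 kcal/mol under the calculated value.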